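`[H]/N=[CH:1]\[N:7](C)[CH2:8]C`

The ring in which the bonds change holds four atoms at the saddle point, C1, N7, C8 and H8, in the step `[H]/N=[CH:1]\[N:7](C)[CH2:8]C>>C/[N:7]=[CH:8]/C.N=[CH2:1]`. In this step, as in every member of its class, a carbon-hydrogen bond forms, a carbon-hydrogen bond breaks, a carbon-nitrogen bond breaks and a carbon-nitrogen single bond becomes a double bond; the members are steps that start from one molecule, all from two public data sets and recomputed here. In the steps of one class the same bonds change and the same ones share an atom; the members have at most 10 non-hydrogen atoms. The reactant `[H]/N=[CH:1]\[N:7](C)[CH2:8]C` is a neutral amidine. Its carbon C1 bears one hydrogen, a double bond to an imino nitrogen that carries a hydrogen of its own, and a single bond to N7. N7 is a nitrogen with three carbon neighbours: C1, a methyl group and C8. C8 is the methylene carbon of an ethyl group: it bears a methyl group and two hydrogens, of which H8 is the one that reacts. C1 and C8 are both neighbours of N7 and are not bonded to each other. Four bonds change between these atoms. C8-H8 breaks and C1-H8 forms, which places H8 on C1. N7-C1 breaks, which splits the one molecule into two. C8-N7 rises to a double bond. The products are both neutral imines. In `C/[CH:8]=[N:7]/C`, C8 bears a methyl group and one hydrogen, and N7 bears a methyl group and no hydrogen. In `[CH2:1]=N`, C1 bears two hydrogens, the former H8 among them. The two barriers are taken from the minimum at the reactant end of the path; one level serves throughout, B3LYP-D3(BJ)/def2-SVP, for geometries and harmonic frequencies too; free energies are for an ideal gas at 1 atm, 298.15 K; in this class one molecule passes through the saddle point. Three terms lead from the electronic barrier to the free energy of activation: zero-point energy, thermal enthalpy, and minus the temperature times the entropy, each as a change. A correction of -5.4 kcal/mol leads from this step's barrier of 98.3 kcal/mol in electronic energy to 92.9 kcal/mol in free energy. 83 steps counted for the class: a median correction of -3.5 kcal/mol, four in five between -5.1 kcal/mol and -2.4 kcal/mol; this step's correction lies under that range. An estimate for a further step of the class: its electronic barrier with 3.5 kcal/mol taken off, give or take 1.6 kcal/mol; at least four counted steps in five bear that out. On this step the rule predicts 94.8 kcal/mol, the calculation finds 92.9 kcal/mol, 1.9 kcal/mol away, outside the margin.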